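The forecaster reasoned that the step would be a four-centre elimination with everything happening in one motion. The structures themselves show what must change. In the reactant `CC(O)(O)[NH:7][C:6](=O)[CH3:9]` the nitrogen N7 carries the hydrogen H7 and is bonded to the carbonyl carbon C6, and C6 in turn carries the methyl carbon C9. The products are `CC(O)(O)[N:7]=[C:6]=O` and methane, `[CH4:9]`. The hydrogen has to leave the nitrogen and arrive at the methyl carbon. The bond N7-H7 breaks. The bond C9-C6 breaks. The bond C9-H7 forms. The reacting atoms N7, H7, C9 and C6 form a ring of four atoms at the transition state. The carbon on the other side of N7, with its methyl group and two hydroxyl groups, is drawn the same in reactant and product.

The forecaster argued that the hydrogen would have to bridge nitrogen and carbon in a bent arrangement forced on it by the small ring. It reasoned that the nitrogen should be a reluctant giver of its hydrogen and that the methyl carbon should be a poor receiver. The forecaster thought that the carbon-carbon bond to be cut would be strong and unpolarised, with nothing of a leaving group about it. It reasoned that the carbon bearing the two hydroxyl groups would only look on, and that the methyl group would have no substituent to steady whatever character builds up at C9. The forecaster concluded that the barrier should lie in the range of uncatalysed alkane extrusions from a single molecule.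

On geometry, the forecaster reasoned that the isocyanate would collect its stabilisation only once C6 is almost free of C9, so that the carbon-carbon distance should be stretched well beyond a single bond. The new bond to hydrogen was expected to be somewhat longer than an ordinary carbon-hydrogen bond and roughly midway in its formation. The forecaster judged that a late carbon-carbon cleavage set against an unfinished hydrogen transfer should leave the transition state central overall.

Now the calculation, beginning with the course of the path: the path has a single stage. The geometry of the four-membered ring comes next. The carbon-carbon bond starts with C9-C6 at 1.51 Å at the reactant end of the path, and the optimised saddle point has C9-C6 at 1.93 Å at the transition state. For this distance, the forecast of 2.15 Å for C9-C6 is 0.22 Å longer than the calculated value. The hydrogen starts on nitrogen, with N7-H7 at 1.01 Å at the reactant end of the path, and the saddle point shows N7-H7 at 1.37 Å at the transition state. On the carbon side of the hydrogen the computed structure has C9-H7 at 1.34 Å, against C9-H7 at 1.10 Å at the product end of the path. The blind forecast of 1.45 Å for C9-H7 at the transition state is 0.11 Å longer than the calculated value and counts as a hit.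

Lengths of different kinds of bond are awkward to set side by side, and bond orders give a common scale. Here by bond order is meant the Wiberg bond order in the IAO basis, by charge the IAO charge, at B3LYP-D3(BJ)/def2-SVP. On that scale, C9-H7 has covered 38% of the way to its product bond order at the transition state. For the two bonds that are given up, N7-H7 has covered 63% of the way to its product bond order, and C9-C6 has covered 54% of the way to its product bond order. The bond between nitrogen and carbonyl carbon takes part as well, as N7-C6 with a bond order of 1.52. Over the whole ring, on average the three forming and breaking bonds stand at 52% of their change in bond order, and the calculation assigns a synchronicity of 0.87 at the transition state. Regarding the position of the saddle point along the path, the blind forecast that the transition state would be central holds: the transition state is central.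

The charges tell where electron density collects in the ring. The methyl carbon goes from -0.43 e on C9 at the reactant end of the path to -0.60 e on C9 at the transition state. The nitrogen goes from -0.35 e on N7 at the reactant end of the path to -0.45 e on N7 at the transition state.

What remains is the energy. For all that follows, the level is ωB97M-V/def2-TZVP//B3LYP-D3(BJ)/def2-SVP in the gas phase and the energies are given in electronic energy, unless something else is named; a barrier is counted from the minimum at the reactant end of the path. Methane and the isocyanate are reached with a reaction energy of 18.3 kcal/mol in electronic energy between the minima at the two ends of the path at ωB97M-V/def2-TZVP//B3LYP-D3(BJ)/def2-SVP in the gas phase. The climb to the four-membered ring comes out as a barrier of 89.4 kcal/mol in electronic energy above the minimum at the reactant end of the path at ωB97M-V/def2-TZVP//B3LYP-D3(BJ)/def2-SVP in the gas phase. Against this number, the blind forecast of 78.0 kcal/mol for the barrier in electronic energy above the minimum at the reactant end of the path at ωB97M-V/def2-TZVP//B3LYP-D3(BJ)/def2-SVP in the gas phase lies 11.4 kcal/mol under the calculated value.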